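In `C[CH:9]=[N+:7]=[N-:2]` the carbon C9 bears a methyl group and is joined through N7 to the terminal nitrogen N2, which is drawn with a negative formal charge. In `[CH2:3]=[CH:5]N(C)C` the carbon C5 bears a dimethylamino group, while C3 is an unsubstituted methylene end. The bonds C9-C3 and N2-C5 form, and the product `C[C@H:9]1[CH2:3][C@@H:5](N(C)C)[N:2]=[N:7]1` is a ring of five atoms. C3-C5 and C9-N7 drop to single bonds.

The forecaster mistook N2 for the nucleophilic end of the first molecule and C9 for its electrophilic end, whereas in a diazo compound the nucleophilic end is the carbon. It reasoned that the amino group would push electron density onto C3 and leave C5 electrophilic. On that mistaken view of the diazo compound, the pairing of ends as drawn was thought to be the polarity-matched one, and the forecaster expected this to make the climb easier than for a plain alkene. For the energy of reaction, the forecaster argued that two pi bonds would be traded for two sigma bonds, and it expected the lost conjugation on both sides to trim the gain somewhat.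

As to conventions, energies are given in electronic energy at ωB97M-V/def2-TZVP//B3LYP-D3(BJ)/def2-SVP in the gas phase, unless something else is named, and a barrier is counted from the separated molecules. The saddle point comes out with a barrier of 17.9 kcal/mol in electronic energy above the separated molecules at ωB97M-V/def2-TZVP//B3LYP-D3(BJ)/def2-SVP in the gas phase. On the height of this climb, the blind forecast of 12.0 kcal/mol for the barrier in electronic energy above the separated molecules at ωB97M-V/def2-TZVP//B3LYP-D3(BJ)/def2-SVP in the gas phase lies 5.9 kcal/mol under the calculated value. The blind forecast of -35.0 kcal/mol for the reaction energy in electronic energy between the separate, relaxed molecules of the two sides at ωB97M-V/def2-TZVP//B3LYP-D3(BJ)/def2-SVP in the gas phase lies 3.2 kcal/mol over the calculated value.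

The same saddle point can be quoted in other kinds of energy. With the vibrational ground level included, going from electronic energy to electronic energy with zero-point energy at B3LYP-D3(BJ)/def2-SVP in the gas phase raises the barrier, counted from the separated molecules, by 1.5 kcal/mol. One step on, going from electronic energy to enthalpy at B3LYP-D3(BJ)/def2-SVP in the gas phase moves the barrier, counted from the separated molecules, by 0.7 kcal/mol, which counts as about the same. The free energy of activation is the difference in free energy between the transition state and the chosen starting point. Harmonic frequencies yield a barrier of 32.0 kcal/mol in free energy (harmonic, 1 atm) above the separated molecules at ωB97M-V/def2-TZVP//B3LYP-D3(BJ)/def2-SVP in the gas phase. Changing both the treatment of the low modes and the standard state leads to a barrier of 30.5 kcal/mol in free energy (low modes after Grimme, 1 M) above the separated molecules at ωB97M-V/def2-TZVP//B3LYP-D3(BJ)/def2-SVP in the gas phase.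

The remaining choice is the starting point of the count. The two molecules form a complex ahead of the saddle point, and the calculation finds a barrier of 21.2 kcal/mol in electronic energy above the complex of the two partners at ωB97M-V/def2-TZVP//B3LYP-D3(BJ)/def2-SVP in the gas phase.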